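`O=[N+]([O-])c1ccc([C:4]2=[CH:3][C@@:6]3(Cl)[C:10](=O)[O:9][C@@H:7]2[CH:1]=[CH:11]3)cc1>>O=[C:10]=[O:9].O=[N+]([O-])c1ccc(-[c:4]2[cH:7][cH:1][cH:11][c:6](Cl)[cH:3]2)cc1`

`CC(C)(C)[C:4]1=[CH:3][C@:6]2(Cl)[C:10](=O)[O:9][C@H:7]1[CH:1]=[CH:11]2>>O=[C:10]=[O:9].CC(C)(C)[c:4]1[cH:7][cH:1][cH:11][c:6](Cl)[cH:3]1`

The pair shown is made of two reactions of a single class: from left to right as drawn, a retro-Diels-Alder loss of carbon dioxide from the bicyclic adduct of a 2-pyrone and an alkyne each time.

Same in both reactions: the labelled core. On the left-hand side stands one molecule, a six-membered carbon ring of C1, C11, C6, C3, C4 and C7 with double bonds C11-C1 and C3-C4, bridged across C6 and C7 by the lactone link of C10 and O9, with chlorine on C6. On the right-hand side stand two molecules: carbon dioxide, made of C10, its carbonyl oxygen and O9, and a benzene ring built from the six ring carbons, with the chlorine on C6.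

Gone on the right: C6-C10 and C7-O9, the two bonds that tied the bridge to the ring. No atoms unbonded on the left are bonded on the right. O9-C10 rises to a double bond. C6-C11, C6-C3, C1-C7 and C7-C4, drawn single on the left, gain double-bond character in the benzene ring. C11-C1 and C3-C4, drawn double on the left, are bonds of that benzene ring on the right.

The one changed group sits on C4: 4-nitrophenyl in the 4-nitrophenyl member, tert-butyl in the tert-butyl member. On the left, C4 is an end of the C3-C4 double bond and stands next to C7, which loses O9; C4 is in neither broken bond, and C3 lies between it and C6, which loses C10. On the right, the group is on C4 of the benzene ring, next to C7, with C3 between it and the chlorine-bearing C6.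

The reaction energies compared are electronic ones, from the single level B3LYP-D3(BJ)/def2-SVP; in the solvent model no structure is relaxed again: reactants and products stand as optimised in the gas phase; two reaction energies within 1.0 kcal/mol of each other are too close to call; otherwise the more negative one is named as the lower; right-hand side less left-hand side, taken between the separate, relaxed molecules of the two sides: that is either member's reaction energy.

The 4-nitrophenyl member has a reaction energy of -52.0 kcal/mol in the gas phase, the tert-butyl member one of -49.1 kcal/mol: a difference of 2.9 kcal/mol, and the 4-nitrophenyl member lies lower.

In a conductor-like polarizable continuum model of toluene the reaction energy of the 4-nitrophenyl member is -50.2 kcal/mol and that of the tert-butyl member -47.3 kcal/mol; the 4-nitrophenyl member's reaction energy is the lower of the two, by 2.9 kcal/mol.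

The tert-butyl member's reaction energy less the 4-nitrophenyl member's equals the energy of an exchange on paper, in which the tert-butyl member's reaction runs forwards and the 4-nitrophenyl member's backwards.

As the medium changes, the 4-nitrophenyl member's reaction energy shifts by +1.8 kcal/mol, the tert-butyl member's by +1.8 kcal/mol; the difference is +2.9 kcal/mol both times: unchanged to the tenth.

Within the class (326 counted pairs from 245 reactions), a pair's difference changes by a median of 0.1 kcal/mol, against 1.6 kcal/mol for a reaction energy alone, both as sizes; in eight pairs out of ten the change is 0.3 kcal/mol or less; of 247 pairs with a lower member in the gas phase, that member is still the lower in the conductor-like model of toluene in 239, the other one in none, and the call is too close in 8; that count includes this pair.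

If the pair is a new one of this class, estimate the difference in the conductor-like model of toluene by the one in the gas phase; eight times out of ten the two lie within 0.3 kcal/mol; of the 247 ranked pairs the ranking survives in 239; single reaction energies are shifted at least twice as much, 1.6 kcal/mol against 0.1 kcal/mol in the median; the accuracy of the continuum model is not what these counts test.

In this pair the difference is the same to the tenth at both settings, within the rule's 0.3 kcal/mol; the ranking is the same both times: the 4-nitrophenyl member lies lower in the gas phase and in the conductor-like model of toluene.

How often such an estimate holds was counted on some computed cases of the class; for further cases it may hold less often.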